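`O=[N+]([O-])[C:1]1=[CH:5][C@H:3]2O[C@@H:6]1[CH:7]=[CH:2]2>>O=[N+]([O-])[C:1]#[CH:5].o1[cH:3][cH:2][cH:7][cH:6]1`

`F[C:1]1=[CH:5][C@H:3]2O[C@@H:6]1[CH:7]=[CH:2]2>>F[C:1]#[CH:5].o1[cH:3][cH:2][cH:7][cH:6]1`

The two reactions drawn here belong to one class: read from left to right, each is a retro-Diels-Alder loss of an alkyne from a 7-oxanorbornadiene to a furan.

Both the nitro member and the fluoro member start from one bicyclic skeleton. C3 and C6 are the bridgehead carbons, linked through the ring oxygen. Two carbon bridges also run between them: C2 and C7, joined by a double bond, and C5 and C1, joined by another double bond, with C5 bound to C3 and C1 bound to C6. In both reactions two bonds break, C3-C5 and C6-C1, and no bond forms between atoms that were apart. The remaining bonds are redrawn: C1-C5 rises to a triple bond, C3-C2 and C7-C6 each rise to a double bond, and C2-C7 drops to a single bond. The ring oxygen stays bound to C3 and C6. One group is changed. The nitro member has a nitro group on C1, bound through its nitrogen; the fluoro member has a fluorine atom there. In each, the group stands directly on C1, an end of the breaking bond C6-C1, and next to C5, an end of the breaking bond C3-C5. C5 carries hydrogen in both. The products are furan in both reactions and an alkyne that keeps the group on C1: ethyne with a nitro group from the nitro member, ethyne with a fluorine atom from the fluoro member.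

Both levels are asked on one set of geometries, optimised at B3LYP-D3(BJ)/def2-SVP; no lower barrier is named where the two lie within 1.0 kcal/mol; electronic energy and the gas phase hold for every barrier here; both members' barriers are counted from the reactant at its lowest located minimum. The nitro member comes to a barrier of 40.6 kcal/mol at B3LYP-D3(BJ)/def2-SVP, the fluoro member to one of 43.5 kcal/mol; between the two lies a gap of 2.9 kcal/mol, the nitro member being the lower. For the nitro member the barrier at ωB97M-V/def2-TZVP is 46.9 kcal/mol, for the fluoro member it is 50.0 kcal/mol; the nitro member's is the lower by 3.1 kcal/mol. Set against B3LYP-D3(BJ)/def2-SVP, ωB97M-V/def2-TZVP moves the nitro member's barrier by +6.3 kcal/mol and the fluoro member's by +6.5 kcal/mol; the gap between the two, counted as the fluoro member's barrier less the nitro member's, changes from +2.9 kcal/mol to +3.1 kcal/mol, by 0.2 kcal/mol. With 202 pairs of 157 reactions of this class counted, barriers move by 5.6 kcal/mol in the median, gaps by 0.4 kcal/mol, each taken without its sign; in eight of ten pairs the gap moves by 0.9 kcal/mol at most; of the 95 pairs whose gap is called at B3LYP-D3(BJ)/def2-SVP, the order is kept at ωB97M-V/def2-TZVP by 73, turned round by none and too close to call for 22; this pair is among those counted. Turning to a further pair of the class, take the gap at B3LYP-D3(BJ)/def2-SVP as the estimate of the gap at ωB97M-V/def2-TZVP, usually to within 0.9 kcal/mol; a barrier by itself moves by 5.6 kcal/mol in the median, at least twice as far as a gap (0.4 kcal/mol); how true either level is lies outside these numbers. With 0.2 kcal/mol, the move of this pair's gap lies within the 0.9 kcal/mol that eight of ten keep; and the order stands: the lower barrier is the nitro member's at B3LYP-D3(BJ)/def2-SVP and at ωB97M-V/def2-TZVP.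

How often such an estimate holds was counted on some computed cases of the class; for further cases it may hold less often.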